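`C[C:3]1(C)[S:5][CH:1]=[CH:7][CH:4]=[C:2]1CC#N`

A: Two methyl groups sit on C3, the saturated ring carbon bonded to S5, and a cyanomethyl group sits on its neighbour C2 in `C[C:3]1(C)[S:5][CH:1]=[CH:7][CH:4]=[C:2]1CC#N>>C[C:3](C)=[C:2](CC#N)/[CH:4]=[CH:7]\[CH:1]=[S:5]`.

B: What does the drawing ask of the bonds?

A: S5-C3 breaks. S5-C1 rises to a double bond, C3-C2 rises to a double bond, and C4-C7 rises to a double bond. C2-C4 drops to a single bond, and C7-C1 drops to a single bond. The step drawn here, read from left to right, is a six-electron ring opening of a 2H-thiopyran, in which the bond from sulfur to the saturated ring carbon breaks, to an open-chain thiocarbonyl compound with a cis middle double bond.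

B: What would one expect from the structures alone?

A: The forecaster reasoned that a carbon-sulfur double bond has a weak pi bond, so the open thioaldehyde should recover less energy than its oxygen counterpart would. The ring should keep a decent carbon-sulfur single bond and a conjugated diene. It expected the ring to be the more stable minimum and the opening to be clearly uphill. The two methyl groups on C3 should stabilise the new double bond and keep the opening from being worse.

B: And the climb to the transition state?

A: The forecaster thought that the transition state should already have partial double-bond character at C3, and that this should ease the climb. The forecaster concluded that an uphill opening should be accessible but not fast.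

B: How high is the climb, then?

A: What follows is electronic energy at ωB97M-V/def2-TZVP on geometries from B3LYP-D3(BJ)/def2-SVP in the gas phase, with each barrier counted from the reactant at its lowest located minimum, wherever nothing else is named. The calculation arrives at a barrier that comes to 32.5 kcal/mol in electronic energy above the reactant at its lowest located minimum at ωB97M-V/def2-TZVP//B3LYP-D3(BJ)/def2-SVP in the gas phase. The blind forecast of 31.0 kcal/mol for the barrier in electronic energy above the reactant at its lowest located minimum at ωB97M-V/def2-TZVP//B3LYP-D3(BJ)/def2-SVP in the gas phase lies 1.5 kcal/mol under the calculated value and counts as a hit.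

B: What about starting from the minimum that the path itself reaches on the reactant side?

A: That start yields a barrier that comes to 32.5 kcal/mol in electronic energy above the minimum at the reactant end of the path at ωB97M-V/def2-TZVP//B3LYP-D3(BJ)/def2-SVP in the gas phase.

B: Same geometries, other levels?

A: The barrier in electronic energy above the reactant at its lowest located minimum in the gas phase, always with the saddle point and the minima on both sides as optimised at B3LYP-D3(BJ)/def2-SVP, comes to 24.6 kcal/mol at B3LYP-D3(BJ)/def2-SVP, 23.1 kcal/mol at B3LYP/6-31G(d), 29.7 kcal/mol at PBE0-D3(BJ)/def2-TZVP, 31.1 kcal/mol at ωB97X-D/def2-TZVP and 32.5 kcal/mol at ωB97M-V/def2-TZVP.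

B: How does each compare with the level of the geometries?

A: Going from B3LYP-D3(BJ)/def2-SVP to B3LYP/6-31G(d)//B3LYP-D3(BJ)/def2-SVP, in electronic energy in the gas phase, lowers the barrier, counted from the reactant at its lowest located minimum, by 1.5 kcal/mol.

B: Which way do the other two go?

A: Going from B3LYP-D3(BJ)/def2-SVP to PBE0-D3(BJ)/def2-TZVP//B3LYP-D3(BJ)/def2-SVP, in electronic energy in the gas phase, raises the barrier, counted from the reactant at its lowest located minimum, by 5.1 kcal/mol. Then, going from B3LYP-D3(BJ)/def2-SVP to ωB97X-D/def2-TZVP//B3LYP-D3(BJ)/def2-SVP, in electronic energy in the gas phase, raises the barrier, counted from the reactant at its lowest located minimum, by 6.5 kcal/mol.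

B: Does a continuum solvent move the barrier?

A: The barrier, counted from the reactant at its lowest located minimum, moves by 0.8 kcal/mol on the way from the gas phase into a conductor-like polarizable continuum model of acetonitrile, at B3LYP-D3(BJ)/def2-SVP, in electronic energy: the two values count as about the same. With the second model of that solvent, the barrier, counted from the reactant at its lowest located minimum, moves by 1.0 kcal/mol on the way from the gas phase into the SMD (solvation model based on density) continuum model of acetonitrile, at B3LYP-D3(BJ)/def2-SVP, in electronic energy: the two values count as about the same.

B: And the other solvent?

A: The barrier, counted from the reactant at its lowest located minimum, moves by 0.4 kcal/mol on the way from the gas phase into a conductor-like polarizable continuum model of toluene, at B3LYP-D3(BJ)/def2-SVP, in electronic energy: the two values count as about the same. The second model adds this case: the barrier, counted from the reactant at its lowest located minimum, moves by 0.7 kcal/mol on the way from the gas phase into the SMD (solvation model based on density) continuum model of toluene, at B3LYP-D3(BJ)/def2-SVP, in electronic energy: the two values count as about the same.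

B: Where does the step lead?

A: The opening carries a 21.0 kcal/mol reaction energy in electronic energy between the minima at the two ends of the path at B3LYP-D3(BJ)/def2-SVP in the gas phase. The path shows a 26.5 kcal/mol reaction energy in electronic energy between the minima at the two ends of the path at ωB97M-V/def2-TZVP//B3LYP-D3(BJ)/def2-SVP in the gas phase. The step has a 21.9 kcal/mol reaction energy in electronic energy between the reactant and the product, each at its lowest located minimum at ωB97M-V/def2-TZVP//B3LYP-D3(BJ)/def2-SVP in the gas phase. The blind forecast of 12.0 kcal/mol for the reaction energy in electronic energy between the reactant and the product, each at its lowest located minimum at ωB97M-V/def2-TZVP//B3LYP-D3(BJ)/def2-SVP in the gas phase lies 9.9 kcal/mol under the calculated value.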